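On the reacting atoms of `C=[C:7](C)[N:9](C)/[C:5](N)=[N:8]/N>>C=[C:7](C)[N:8](N)/[C:5](N)=[N:9]/C` sit a methyl group at N9, an amino group at N8, an amino group at C5, and at C7 a methyl group and a methylene end. Sorted by what happens to the bonds, this step stands with steps that start from one molecule, from two public data sets, recomputed alike, in which likewise a carbon-nitrogen bond forms, a carbon-nitrogen bond breaks, a carbon-nitrogen single bond becomes a double bond and a carbon-nitrogen double bond becomes a single bond. Membership goes by the changing bonds and by which of them share an atom, not by what else the molecule bears; the largest member has 9 non-hydrogen atoms.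

What kind of molecule is the reactant? It is one open chain with C5 at its centre. Three nitrogens surround C5: N8 by a double bond, N9 and the amino nitrogen by single bonds. N9 joins C5 to C7, the alkene carbon, and the path from C7 to N8 runs through N9 and C5.

Which bonds have to change? The alkenyl group changes nitrogen. N9-C7 breaks and C7-N8 forms. N9-C5 rises to a double bond, and C5-N8 drops to a single bond. At the saddle point, C7, N8, C5 and N9 make up a ring of four atoms.

What is new in the product? N8 is now the three-connected nitrogen, bearing C7, C5 and its amino group. N9 is a two-connected nitrogen, bearing C5 and its methyl group.

The geometries come from B3LYP-D3(BJ)/def2-SVP; the barriers, electronic energies in the gas phase, count from the minimum at the reactant end of the path.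

This step's barrier is 46.0 kcal/mol at B3LYP-D3(BJ)/def2-SVP and 46.3 kcal/mol at ωB97M-V/def2-TZVP: it moves by +0.3 kcal/mol. For that change the class's median is -0.6 kcal/mol over 83 steps computed alike; eight of ten lie between -2.2 kcal/mol and +4.5 kcal/mol; this step lies inside that span.

A median move of -0.6 kcal/mol is less than the scatter around it: the allowance counts for more than the median; for a next step of this class computed alike, add the class's median to its barrier at B3LYP-D3(BJ)/def2-SVP and allow 5.1 kcal/mol either way for the barrier at ωB97M-V/def2-TZVP: it held in eight of ten or more of these steps. Left as it stands, this step's 46.0 kcal/mol at B3LYP-D3(BJ)/def2-SVP lies 0.3 kcal/mol from its barrier at ωB97M-V/def2-TZVP; the class's median added gives a sum of 45.4 kcal/mol, 0.9 kcal/mol away: within the allowance; on this step the median added makes the miss larger, not smaller. This step is itself among the 83 steps counted.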